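The forecaster could see the two drawn ends of the step, the list of bonds that change, and the method to be used; it could see no energy, no length and no bond order from the calculation. The reactant is `[H]/N=C\[C:6](=O)[O:7][CH2:2][CH2:3]O`, an ester whose acyl carbon C6 carries an imine carbon on one side and the oxygen O7 on the other. O7 is joined to the methylene carbon C2, C2 to the methylene carbon C3, and C3 bears a hydroxyl group. The products are `[O:7]=[CH2:2]` and `[H]/N=C\[C:6](=O)[CH2:3]O`. Reading one side against the other, C3-C6 forms, C2-C3 breaks and C6-O7 breaks, while C2-O7 rises to a double bond. The hydroxymethyl carbon C3 thus moves from C2 to C6, and the atoms C2 and O7 leave as a molecule of their own. The reacting atoms C6, O7, C2 and C3 close a ring of four atoms at the transition state.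

From these structures the forecaster reasoned that a carbon shifting across so tight a ring would be costly. It argued that the orbitals at C2 and C6 could not both overlap well with the migrating carbon. It also thought that the stabilisation of the ester group would have to be given up before the new carbonyl group on C2 could repay it. The imine and the hydroxyl group were expected to help only weakly. For the geometry, the forecaster pictured C3-C6 as a long contact, as would suit a carbon caught between two positions. The forecaster judged that C6-O7 should be stretched beyond its ester length but not yet gone, since it thought the new carbonyl group would be only partly built. The forecaster assumed that making and breaking would be about equally advanced and that the two ends of the path would lie close in energy, so it expected a saddle point in the middle of the path.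

The geometry comes before the energy. The bond that is to form ends as C3-C6 measuring 1.52 Å at the product end of the path, and the optimised saddle point has C3-C6 measuring 2.02 Å at the transition state. On this distance, the forecast of 2.10 Å for C3-C6 was 0.08 Å too long, which counts as a hit. The acyl-oxygen bond starts as C6-O7 measuring 1.33 Å at the reactant end of the path, and the saddle point shows C6-O7 measuring 1.72 Å at the transition state. The forecast of 1.90 Å for C6-O7 was 0.18 Å too long. The third bond of the ring begins as C2-C3 measuring 1.53 Å at the reactant end of the path and stands in the saddle point as C2-C3 measuring 2.23 Å at the transition state. The vibration that carries the molecule across the saddle has a single imaginary frequency of 729i cm-1; of the stretching of the three forming and breaking bonds in the imaginary mode, C6-O7 makes up 43%, and of the stretching of the three forming and breaking bonds in the imaginary mode, C3-C6 makes up 39%.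

How far has each bond come? A convention is needed for that question: by bond order is meant the Wiberg bond order in the IAO basis, by charge the IAO charge, at B3LYP-D3(BJ)/def2-SVP. The computed saddle point has a C3-C6 bond order of 0.44 at the transition state, a C6-O7 bond order of 0.47 and a C2-C3 bond order of 0.29. The bond that turns into the carbonyl group of the departing fragment shows a C2-O7 bond order of 1.33. In terms of progress, C3-C6 stands at 45% of its change in bond order, C6-O7 stands at 58% of its change in bond order, and C2-C3 stands at 71% of its change in bond order. Between the two bonds at the migrating carbon, C2-C3 is further along than C3-C6 at the transition state. At this carbon, breaking is thus further ahead of making than the forecaster assumed. Over the whole set, the three forming and breaking bonds have made 58% of their change in bond order on average at the transition state, and along the path the bonds change in one stage. As to where the saddle point lies, the blind forecast that the transition state would be central holds: the saddle point is central.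

The charges tell how the electrons shift on the way up. For the migrating carbon the analysis gives a charge of -0.03 e on C3 at the reactant end of the path and a charge of -0.13 e on C3 at the transition state. The carbon it leaves carries a charge of -0.07 e on C2 at the reactant end of the path and a charge of 0.10 e on C2 at the transition state.

What remains is the height of the saddle. Here energies are given in electronic energy at ωB97M-V/def2-TZVP//B3LYP-D3(BJ)/def2-SVP in the gas phase, unless something else is named, and a barrier is counted from the minimum at the reactant end of the path. The two ends of the path are separated by a reaction energy in electronic energy between the minima at the two ends of the path at ωB97M-V/def2-TZVP//B3LYP-D3(BJ)/def2-SVP in the gas phase that comes to 28.2 kcal/mol. At this level, the two ends lie further apart in energy than the forecaster assumed. The four-membered saddle point stands at a barrier in electronic energy above the minimum at the reactant end of the path at ωB97M-V/def2-TZVP//B3LYP-D3(BJ)/def2-SVP in the gas phase that comes to 96.1 kcal/mol. For this quantity, the blind forecast of 70.0 kcal/mol for the barrier in electronic energy above the minimum at the reactant end of the path at ωB97M-V/def2-TZVP//B3LYP-D3(BJ)/def2-SVP in the gas phase was 26.1 kcal/mol too low.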